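To get from left to right in `C[C:7](Cl)=[C:8]=O.CC(F)=[C:5]=[O:4]>>C/C(F)=[C:5]1\[C@@:7](C)(Cl)[C:8](=O)[O:4]1`, two bonds have to be made, C7-C5 and C8-O4, and nothing is broken outright: C7-C8 drops to a single bond and C5-O4 drops to a single bond.

Both starting molecules are ketenes, each a chain of carbon, carbon and oxygen joined by two double bonds. In the chlorine-bearing ketene, C7 carries a methyl group and the chlorine, and C8 is the middle carbon, double-bonded to C7 on one side and to its own oxygen on the other. In the fluorine-bearing ketene, the middle carbon is C5 and its oxygen is O4, while the carbon on the other side of C5 carries a methyl group and the fluorine and has no label.

Now trace the atoms round. C7, the substituted end of the chlorine-bearing ketene, bonds to C5, the middle carbon of its partner. C8 bonds to O4. So the chlorine-bearing ketene reacts across its carbon-carbon double bond, and the fluorine-bearing ketene reacts across its carbon-oxygen double bond. That closes a ring of C5, C7, C8 and O4, four atoms in all: three carbons and one oxygen.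

Some double bonds stay. C5 keeps its double bond to the fluorine-bearing carbon, which now lies outside the ring, and this alkene is drawn with a defined geometry. C8 keeps its double bond to the oxygen it came with. Read as a synthetic chemist reads it, the product is a four-membered lactone: O4 is the ring oxygen of an ester whose carbonyl carbon is C8. C7 now carries four different groups, namely the methyl group, the chlorine, C5 and C8, and so it is a stereocentre.

How high is the barrier to this step?

Each number in a solvent rests on single points at the gas-phase geometries, in electronic energy at B3LYP-D3(BJ)/def2-SVP, and is set against the gas phase; the barrier is counted from the complex of the two partners; up to 0.5 kcal/mol counts as about the same.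

For this step the calculation gives a barrier of 17.7 kcal/mol in the gas phase.

In the conductor-like model acetonitrile lowers the barrier by 3.3 kcal/mol and toluene lowers it by 1.7 kcal/mol.

In SMD acetonitrile lowers the barrier by 3.1 kcal/mol and toluene lowers it by 1.5 kcal/mol.

Which of the two continuum models is used, the conductor-like one or SMD, moves the barrier by no more than 0.5 kcal/mol for either solvent.

By charge is meant the IAO charge.

The labelled atoms, as drawn, are C7 and C8 of the chlorine-bearing ketene and C5 and O4 of the fluorine-bearing ketene; at them C7-C5 forms, C8-O4 forms, C7-C8 drops to a single bond and C5-O4 drops to a single bond.

The labelled atoms bear about as much charge, whatever its sign, at the transition state as at the reactant end of the path.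

Take 100 steps computed alike whose labelled atoms bear about as much charge, signs aside, at the transition state: acetonitrile in the conductor-like model lowers the barrier in 51 of them, leaves it about the same in 33 and raises it in 16; this step is among the 51 with the lower barrier; in SMD acetonitrile lowers this step's barrier.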